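`C[C:4](=O)[OH:7].N[C:2](O)=[CH2:8]`

A carbonyl carbon with a hydroxyl oxygen on it, C4, and an alkene carbon with an amino and a hydroxyl group on it, C2, stand among the reacting atoms of `C[C:4](=O)[OH:7].N[C:2](O)=[CH2:8]>>C[C:4](=O)[C@@:2](N)(O)[CH2:8][OH:7]`.

Sorted by what happens to the bonds, this step stands with steps that start from two molecules, from a public data set, recomputed alike, in which likewise a carbon-carbon bond forms, a carbon-oxygen bond forms, a carbon-oxygen bond breaks and a carbon-carbon double bond becomes a single bond. Membership goes by the changing bonds and by which of them share an atom, not by what else the molecules bear; the largest member has 10 non-hydrogen atoms.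

What is each molecule? The one holding C4 is acetic acid: C4 carries a methyl group, the carbonyl oxygen and the hydroxyl oxygen O7. The other is a two-carbon alkene with a methylene end, C8, double-bonded to C2, which holds the amino and hydroxyl groups.

Which bonds change? C4-O7 breaks, and O7 keeps its hydrogen. C4-C2 forms, O7-C8 forms, and C2-C8 drops to a single bond, all in the same step. At the saddle point the reacting atoms C4, C2, C8 and O7 form a ring of four atoms.

What is new in the product? C2 now bears the amino group, the hydroxyl group, the acetyl group built around C4 and the methylene C8. O7 now sits on C8 as a hydroxyl group, and C4 is a ketone carbon.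

Both barriers are electronic energies in the gas phase, counted from the separated molecules, on geometries from B3LYP-D3(BJ)/def2-SVP.

The barrier of this step: 73.4 kcal/mol at M06-2X/def2-TZVP; 71.1 kcal/mol at ωB97M-V/def2-TZVP; the move, -2.3 kcal/mol. Its class, 179 steps computed alike, has a median of -2.8 kcal/mol for that change, with eight of ten from -4.1 kcal/mol to -1.7 kcal/mol: this step lies inside that span. Take the barrier at M06-2X/def2-TZVP of a next step computed alike and add the median of its class; the barrier at ωB97M-V/def2-TZVP should lie within 1.3 kcal/mol of that: it held in eight of ten or more of these steps. With nothing added this step's barrier at M06-2X/def2-TZVP lies 2.3 kcal/mol from the one at ωB97M-V/def2-TZVP; the class's median brings it to 70.6 kcal/mol, which is 0.5 kcal/mol off: within the allowance. This step is itself among the 179 steps counted.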